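`O=[C:4](O)[NH:6]/[N:1]=[N:5]\[H]`

Two bonds have to break and one has to form: N5-H5 breaks, N6-C4 breaks, and C4-H5 forms. In the reactant `O=[C:4](O)[NH:6]/[N:1]=[N:5]\[H]` the carboxyl carbon C4 is attached to N6, which leads through N1 to the terminal N5, and N5 carries H5. The hydrogen thus stands at one end of the three-nitrogen chain and the carbon that receives it at the other end. The products are `O=[CH:4]O`, in which C4 now bears the former H5, and `[N-:5]=[N+:1]=[NH:6]`, in which the three nitrogen atoms stay joined while N6 keeps its own hydrogen. The whole change reads `O=[C:4](O)[NH:6]/[N:1]=[N:5]\[H]>>O=[CH:4]O.[N-:5]=[N+:1]=[NH:6]`.

At the saddle point the reacting atoms C4, N6, N1, N5 and H5 form a ring of five atoms. Every atom whose bonding changes belongs to this ring, and the oxygen atoms on C4 remain outside it.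

What this case allows one to examine is narrow. The saddle point and the minima on both sides were optimised once, and the remaining levels are single points on those same structures. How high is the barrier at the level of the optimisation? By how much does the number move when the functional and the basis set are exchanged? Does the reaction energy move as well? As a convention for what comes next, the level is B3LYP-D3(BJ)/def2-SVP in the gas phase and the energies are given in electronic energy, unless something else is named; a barrier is counted from the minimum at the reactant end of the path.

For the step as optimised, the calculation gives a barrier of 53.8 kcal/mol in electronic energy above the minimum at the reactant end of the path at B3LYP-D3(BJ)/def2-SVP in the gas phase. The two ends of the path are separated by a reaction energy of 1.2 kcal/mol in electronic energy between the minima at the two ends of the path at B3LYP-D3(BJ)/def2-SVP in the gas phase.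

The nearest variation keeps functional and basis set and leaves out the dispersion correction. The calculation then gives a barrier of 53.9 kcal/mol in electronic energy above the minimum at the reactant end of the path at B3LYP/def2-SVP//B3LYP-D3(BJ)/def2-SVP in the gas phase, along with a reaction energy of 0.2 kcal/mol in electronic energy between the minima at the two ends of the path at B3LYP/def2-SVP//B3LYP-D3(BJ)/def2-SVP in the gas phase. As for the correction itself, at B3LYP-D3(BJ)/def2-SVP, in electronic energy, the D3(BJ) dispersion term moves the barrier, counted from the minimum at the reactant end of the path, by 0.1 kcal/mol, which counts as about the same.

The next variation exchanges both the functional and the basis set. Here the calculation gives a barrier of 61.5 kcal/mol in electronic energy above the minimum at the reactant end of the path at M06-2X/def2-TZVP//B3LYP-D3(BJ)/def2-SVP in the gas phase, and going from B3LYP-D3(BJ)/def2-SVP to M06-2X/def2-TZVP//B3LYP-D3(BJ)/def2-SVP, in electronic energy in the gas phase, raises the barrier, counted from the minimum at the reactant end of the path, by 7.7 kcal/mol. For the two minima it gives a reaction energy of 3.1 kcal/mol in electronic energy between the minima at the two ends of the path at M06-2X/def2-TZVP//B3LYP-D3(BJ)/def2-SVP in the gas phase.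

The remaining functional uses that same basis set. The calculation gives a barrier of 59.7 kcal/mol in electronic energy above the minimum at the reactant end of the path at ωB97M-V/def2-TZVP//B3LYP-D3(BJ)/def2-SVP in the gas phase, accompanied by a reaction energy of 4.9 kcal/mol in electronic energy between the minima at the two ends of the path at ωB97M-V/def2-TZVP//B3LYP-D3(BJ)/def2-SVP in the gas phase. Relative to the level of the optimisation, going from B3LYP-D3(BJ)/def2-SVP to ωB97M-V/def2-TZVP//B3LYP-D3(BJ)/def2-SVP, in electronic energy in the gas phase, raises the barrier, counted from the minimum at the reactant end of the path, by 5.9 kcal/mol.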